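In the ketene `O=[C:9]=[C:4](Cl)Cl` the carbon C4 bears two chlorine atoms and is doubly bonded to C9, which in turn carries the carbonyl oxygen. In the second molecule, `C1[CH:6]=[CH:8]1`, the atoms C6 and C8 each carry one hydrogen, share a double bond, and are bridged by a single methylene group, so that they belong to a three-membered ring. The product `O=[C:9]1[C:4](Cl)(Cl)[C@@H:8]2C[C@H:6]12` contains a four-membered ring made of C9, C4, C8 and C6, joined to the three-membered ring along the edge that links C6 and C8. Reading the whole change, `O=[C:9]=[C:4](Cl)Cl.C1[CH:6]=[CH:8]1>>O=[C:9]1[C:4](Cl)(Cl)[C@@H:8]2C[C@H:6]12`, gives the list of events. C4-C8 forms and C9-C6 forms. C4-C9 drops to a single bond, and C6-C8 drops to a single bond. The carbonyl group and both chlorine atoms stay where they were.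

How high is the saddle point of this ring closure, and how does that number move when another functional or another basis set is applied to the same structures? The saddle point and the minima on both sides were optimised at one level only, and every other value is a single point on those geometries. As for the convention, barriers are counted from the separated molecules; unless something else is named they are given in electronic energy, in the gas phase, at B3LYP-D3(BJ)/def2-SVP. At the level of the geometries the calculation gives a barrier of 13.5 kcal/mol in electronic energy above the separated molecules at B3LYP-D3(BJ)/def2-SVP in the gas phase. The ring closure comes with a reaction energy of -67.1 kcal/mol in electronic energy between the separate, relaxed molecules of the two sides at B3LYP-D3(BJ)/def2-SVP in the gas phase.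

The functional is kept and the basis set changed: going from B3LYP-D3(BJ)/def2-SVP to B3LYP-D3(BJ)/def2-TZVP//B3LYP-D3(BJ)/def2-SVP, in electronic energy in the gas phase, raises the barrier, counted from the separated molecules, by 2.2 kcal/mol. The value obtained in this way is a barrier of 15.7 kcal/mol in electronic energy above the separated molecules at B3LYP-D3(BJ)/def2-TZVP//B3LYP-D3(BJ)/def2-SVP in the gas phase. Next the functional is exchanged, and the calculation gives a barrier of 17.0 kcal/mol in electronic energy above the separated molecules at M06-2X/def2-SVP//B3LYP-D3(BJ)/def2-SVP in the gas phase. Against the level of the geometries, going from B3LYP-D3(BJ)/def2-SVP to M06-2X/def2-SVP//B3LYP-D3(BJ)/def2-SVP, in electronic energy in the gas phase, raises the barrier, counted from the separated molecules, by 3.6 kcal/mol. With that functional in the other basis set the calculation gives a barrier of 18.7 kcal/mol in electronic energy above the separated molecules at M06-2X/def2-TZVP//B3LYP-D3(BJ)/def2-SVP in the gas phase. In that case, going from B3LYP-D3(BJ)/def2-SVP to M06-2X/def2-TZVP//B3LYP-D3(BJ)/def2-SVP, in electronic energy in the gas phase, raises the barrier, counted from the separated molecules, by 5.2 kcal/mol. What does the remaining functional give? The calculation yields a barrier of 17.6 kcal/mol in electronic energy above the separated molecules at ωB97X-D/def2-SVP//B3LYP-D3(BJ)/def2-SVP in the gas phase. For that change, going from B3LYP-D3(BJ)/def2-SVP to ωB97X-D/def2-SVP//B3LYP-D3(BJ)/def2-SVP, in electronic energy in the gas phase, raises the barrier, counted from the separated molecules, by 4.2 kcal/mol.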